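`C[C:9]#[N+:8][S-:2].C[C:4](C)=[CH:5]C=O>>C[C:9]1=[N:8][S:2][C:4](C)(C)[C@H:5]1C=O`

`C[C:9]#[N+:8][S-:2].C[C:4](C)=[CH:5]CC#N>>C[C:9]1=[N:8][S:2][C:4](C)(C)[C@@H:5]1CC#N`

As drawn, from left to right, either reaction is a 1,3-dipolar cycloaddition of a nitrile sulfide to an alkene.

Both reactions start from the same nitrile sulfide, a chain of C9, N8 and S2. C9 carries a methyl group and is triple-bonded to N8, which bears a formal positive charge; S2, bonded to N8, bears a formal negative charge. The alkene has the same core in both reactions: C4 carries two methyl groups and is double-bonded to C5, which carries one hydrogen and one further group. Two bonds form in each reaction: C9-C5 joins the carbon end of the nitrile sulfide to C5, and S2-C4 joins its sulfur end to C4. No bond breaks outright: C5-C4 drops to a single bond, and C9-N8 is drawn as a double bond in the product. The one group that is changed stands on C5, an atom that gains a bond. In the formyl member it is a formyl group, whose carbonyl carbon is bonded directly to C5. In the cyanomethyl member it is a cyanomethyl group, whose methylene carbon is bonded to C5 and carries the cyano group. Each product holds a five-membered ring of C9, N8, S2, C4 and C5, with two methyl groups on C4, a methyl group on C9, and the changed group and one hydrogen on C5.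

Electronic energy and the gas phase hold for every barrier here; the geometries come from B3LYP-D3(BJ)/def2-SVP for both levels; the zero of both barriers is the separated molecules; at 1.0 kcal/mol or less a gap counts as too close to call. At B3LYP-D3(BJ)/def2-SVP the calculation gives 2.8 kcal/mol for the formyl member and 5.7 kcal/mol for the cyanomethyl member: the two lie 2.9 kcal/mol apart, and the formyl member has the lower barrier. At B3LYP-D3(BJ)/def2-TZVP, the formyl member has a barrier of 4.8 kcal/mol and the cyanomethyl member one of 9.0 kcal/mol; between the two lies a gap of 4.2 kcal/mol, the formyl member being the lower. The barriers move by +2.0 kcal/mol for the formyl member and by +3.3 kcal/mol for the cyanomethyl member between B3LYP-D3(BJ)/def2-SVP and B3LYP-D3(BJ)/def2-TZVP; with its sign, as the cyanomethyl member's barrier less the formyl member's, the gap reads +2.9 kcal/mol and then +4.2 kcal/mol: a move of 1.3 kcal/mol. For the 522 pairs counted in this class, which 364 reactions make up, the sizes of the moves have these medians: 2.7 kcal/mol for a barrier, 0.4 kcal/mol for a gap; for eight of ten gaps the move is 0.8 kcal/mol or less; 284 of the pairs have a gap that is called at B3LYP-D3(BJ)/def2-SVP: at B3LYP-D3(BJ)/def2-TZVP the order is kept in 254 of these, turned round in none and too close to call in 30; the count holds this pair too. Where a further pair of the class comes in, the gap at B3LYP-D3(BJ)/def2-SVP stands for the gap at B3LYP-D3(BJ)/def2-TZVP, give or take 0.8 kcal/mol in eight cases of ten; against a gap's 0.4 kcal/mol, a barrier's own median move is 2.7 kcal/mol: twice as much or more; how true either level is lies outside these numbers. Here the gap moves by 1.3 kcal/mol and so lies beyond the 0.8 kcal/mol that eight of ten keep; and the order stands: the lower barrier is the formyl member's at B3LYP-D3(BJ)/def2-SVP and at B3LYP-D3(BJ)/def2-TZVP.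

How often such an estimate holds was counted on some computed cases of the class; for further cases it may hold less often.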